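`O=[N+]([O-])c1ccc([N:2]=[N+:8]=[N-:1])cc1.COC[CH:9]=[CH2:5]`

Which bonds have to be made and broken among N2, N8, N1, C9 and C5? Take the reaction as drawn: `O=[N+]([O-])c1ccc([N:2]=[N+:8]=[N-:1])cc1.COC[CH:9]=[CH2:5]>>COC[C@@H:9]1[N:2](c2ccc([N+](=O)[O-])cc2)[N:8]=[N:1][CH2:5]1`. As drawn, from left to right, this step is a 1,3-dipolar cycloaddition of an azide to an alkene. On the left you have two molecules. The azide is a benzene ring with two groups para to each other: a nitro group and the chain N2, N8, N1. N2 is the atom bonded to the ring, N8 is the middle atom and carries the formal plus charge, and N1 is the end atom and carries the formal minus charge. Its partner is allyl methyl ether, whose double bond joins C9 and C5. What sits on those two carbons? C5 is a methylene end with two hydrogens; C9 has one hydrogen and the methoxymethyl group. Now the changes. N2-C9 forms, so the nitrogen bearing the benzene ring takes the carbon bearing the methoxymethyl group. N1-C5 forms, so the end nitrogen takes the methylene end. C9-C5 drops to a single bond. N2-N8 drops to a single bond. And N1-N8? You see it drawn as a double bond on both sides of the arrow. Does any bond break outright? As drawn, none does. What is new in the product is a five-membered ring of N2, N8, N1, C5 and C9, with the formal charges on N8 and N1 gone. C9 is now a stereocentre, drawn as one configuration. Counted from the separated molecules: electronic energies, gas phase, geometries from B3LYP-D3(BJ)/def2-SVP throughout. The barrier of this step: 9.5 kcal/mol at B3LYP-D3(BJ)/def2-SVP; 13.7 kcal/mol at B3LYP-D3(BJ)/def2-TZVP; the move, +4.2 kcal/mol. Its class, 443 steps computed alike, has a median of +4.2 kcal/mol for that change, with eight of ten from +3.4 kcal/mol to +5.3 kcal/mol: this step lies inside that span. What to allow for on a next step of this class computed alike: 1.1 kcal/mol around the barrier at B3LYP-D3(BJ)/def2-SVP with the class's median added, as in eight of ten or more of these steps. Held against this step: the sum, 13.7 kcal/mol, lies 0.0 kcal/mol from the barrier at B3LYP-D3(BJ)/def2-TZVP, 13.7 kcal/mol: inside the allowance.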